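`CO[C:7](=[CH2:2])[O:9][CH2:1][C:3]#[C:5]C(C)(C)C`

A: On C7 stand a methoxy group, O9 and a double bond to the methylene end C2. O9 links C7 to the methylene C1, C1 is bonded to C3, and C3 is joined by a triple bond to C5, which carries a tert-butyl group. As drawn, the step is `CO[C:7](=[CH2:2])[O:9][CH2:1][C:3]#[C:5]C(C)(C)C>>CO[C:7]([CH2:2][C:5](C(C)(C)C)=[C:3]=[CH2:1])=[O:9]`.

B: Which bonds change?

A: C2-C5 forms and O9-C1 breaks. C7-O9 rises to a double bond, C2-C7 drops to a single bond, C1-C3 rises to a double bond, and C3-C5 drops from a triple to a double bond. At the transition state the reacting atoms form a ring of six atoms. The step drawn here, read from left to right, is a propargyl Claisen-type [3,3]-sigmatropic rearrangement to an allene.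

B: What would one expect from these groups, with no computer at hand?

A: The forecaster reasoned that the methoxy group on C7 would lower the barrier. It reasoned that the linear alkyne and the tert-butyl group shielding C5 would raise it. It judged that the balance of these effects would fix the barrier.

B: And the course of the bond changes?

A: The forecaster expected O9-C1 to change before C2-C5 because oxygen should be the better leaving partner. It expected a single stage with no intermediate. The forecaster judged that the pericyclic nature would keep the transition state central.

B: Now the calculation. On what footing do its numbers stand?

A: Unless something else is named, an energy here is an electronic energy at B3LYP-D3(BJ)/def2-SVP in the gas phase and a barrier is counted from the minimum at the reactant end of the path. Bond orders are Wiberg bond orders in the IAO basis and charges are IAO charges.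

B: Then look at C2, C5, O9 and C1 near the start of the stretch.

A: 1% into the stretch of the path in which the bonds change, the electronic energy at B3LYP-D3(BJ)/def2-SVP in the gas phase stands at 9.9 kcal/mol above the minimum at the reactant end of the path; C2-C5 is 2.74 Å long (bond order 0.04), O9-C1 is 1.48 Å long (0.86).

B: Where does the transition state lie?

A: The transition state comes at 38% of the stretch of the path in which the bonds change. The blind forecast that the transition state would be central does not hold: judged by how far the bond changes have come at the transition state, 34% on average (under 40% early, over 60% late), the transition state is early; the per cent of the stretch says where it lies on the way, which is another measure.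

B: How high is the climb to it?

A: The calculation arrives at a 22.5 kcal/mol barrier at ωB97M-V/def2-TZVP//B3LYP-D3(BJ)/def2-SVP in the gas phase, in electronic energy, above the minimum at the reactant end of the path. The path as computed has a 17.8 kcal/mol barrier at B3LYP-D3(BJ)/def2-SVP in the gas phase, in electronic energy, above the minimum at the reactant end of the path. The blind forecast of 27.0 kcal/mol for the barrier in electronic energy above the minimum at the reactant end of the path at B3LYP-D3(BJ)/def2-SVP in the gas phase proved 9.2 kcal/mol too high.

B: Do the two drawn bond changes run together or one after the other?

A: C2-C5 is half changed at 53% of the stretch of the path in which the bonds change, and O9-C1 is half changed at 44% of that stretch. The blind forecast that O9-C1 would change before C2-C5 along the path has the numbers leaning its way: they put O9-C1 ahead, though not by enough on every measure for a firm call. On the shape of the path, the forecast that the path would run in one stage holds: the path has a single stage.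

B: And toward the close of the stretch, what of C2-C5 and O9-C1?

A: 99% into the stretch of the path in which the bonds change, the electronic energy at B3LYP-D3(BJ)/def2-SVP in the gas phase stands at 20.9 kcal/mol below the minimum at the reactant end of the path; C2-C5 is 1.62 Å long (bond order 0.91), O9-C1 is 2.36 Å long (0.04). The path goes on beyond the point at 99% of that stretch: the energy there is still 20.0 kcal/mol above the minimum at the product end of the path. The calculation gives a -40.9 kcal/mol reaction energy at B3LYP-D3(BJ)/def2-SVP in the gas phase, in electronic energy, between the minima at the two ends of the path.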